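`FC(F)(F)[C:6]#[N+:3][O-:2].O=C(C(F)(F)F)[C:1]1=[CH:5]CCC1`

Five atoms make up the ring in which the bonds change: C6, N3 and O2 from one molecule, C1 and C5 from the other. The step as drawn is `FC(F)(F)[C:6]#[N+:3][O-:2].O=C(C(F)(F)F)[C:1]1=[CH:5]CCC1>>O=C(C(F)(F)F)[C@@:1]12CCC[C@@H:5]1[C:6](C(F)(F)F)=[N:3][O:2]2`. As drawn, from left to right, this step is a 1,3-dipolar cycloaddition of a nitrile oxide to an alkene. Partner A is `[O-:2][N+:3]#[C:6]C(F)(F)F`, which bears O2, N3 and C6, and partner B is `O=C([C:1]1=[CH:5]CCC1)C(F)(F)F`, which bears C1 and C5.

Partner A is drawn with a triple bond between C6 and N3, a formal positive charge on N3 and a formal negative charge on O2, and C6 bears a trifluoromethyl group. Partner B has a ring of five carbons that holds the double bond C1-C5. C5 bears a hydrogen, and C1 bears a carbonyl group whose carbon carries a second trifluoromethyl group. Two bonds form, C6-C5 and O2-C1, and they close a new ring of five atoms in the product, which is drawn with no formal charges. The triple bond C6-N3 drops to a double bond, and C5-C1 drops to a single bond.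

The drawing leaves several matters open. Throughout, by bond order is meant the Wiberg bond order in the IAO basis, by charge the IAO charge, at B3LYP-D3(BJ)/def2-SVP. Which of the two new bonds has come further at the transition state? Where between the two ends of the path does that point lie? Does charge pass from one partner to the other? What does the distortion of each partner cost, and how high is the barrier?

In the transition state the non-reacting carbonyl group on C1 is s-cis, its oxygen on the same side of its bond to C1 as the double bond C5-C1. The optimised structure has 2.17 Å for C6-C5 and 2.56 Å for O2-C1 at the transition state. The product end of the path has a C6-C5 distance of 1.50 Å at the product end of the path and an O2-C1 distance of 1.47 Å. The saddle point has a single imaginary frequency of 364i cm-1, and of the stretching of the two forming bonds in the imaginary mode, C6-C5 makes up 73%.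

Bond orders give the progress of each contact: the bond order of O2-C1 at the transition state, 0.13, is smaller than that of C6-C5, 0.30. In the calculation, C6-C5 has covered 30% of the way to its product bond order at the transition state, and O2-C1 has covered 15% of the way to its product bond order. As for the sequence, along the path C6-C5 changes before O2-C1. The path runs in one stage, and the transition state is early. The bonds already present in the partners stand at a C6-N3 bond order of 2.08 at the transition state, a C5-C1 bond order of 1.53 and an O2-N3 bond order of 1.48.

On the matter of charge, the transition state carries a net charge of -0.02 e on partner A at the transition state and a net charge of 0.02 e on partner B at the transition state. Among the frontier orbitals, the gap from the HOMO of partner B to the LUMO of partner A at B3LYP-D3(BJ)/def2-SVP, 6.4 eV, is larger than the gap from the HOMO of partner A to the LUMO of partner B at B3LYP-D3(BJ)/def2-SVP, 6.0 eV.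

For the energies that come next, energies are given in free energy (low modes after Grimme, 1 atm) at ωB97M-V/def2-TZVP//B3LYP-D3(BJ)/def2-SVP in the gas phase and a barrier is counted from the separated molecules, unless something else is named. The climb to this saddle point comes out as a barrier of 24.3 kcal/mol in free energy (low modes after Grimme, 1 atm) above the separated molecules at ωB97M-V/def2-TZVP//B3LYP-D3(BJ)/def2-SVP in the gas phase. On the cost of bending each partner into shape, the electronic distortion energy of partner B at B3LYP-D3(BJ)/def2-SVP in the gas phase, 4.8 kcal/mol, is smaller than that of partner A, 14.2 kcal/mol. Against this distortion stands an electronic interaction energy of -16.1 kcal/mol between the two distorted partners at the transition state at B3LYP-D3(BJ)/def2-SVP in the gas phase. Where does the step end? The calculation closes it with a reaction energy of -35.2 kcal/mol in free energy (low modes after Grimme, 1 atm) between the separate, relaxed molecules of the two sides at ωB97M-V/def2-TZVP//B3LYP-D3(BJ)/def2-SVP in the gas phase.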